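`CC(C)/[CH:9]=[S+:1]/[O-:4].c1ccc(C[C:6]#[CH:2])nc1`

Notes on the pair. Start with what the drawings give. The common partner is `CC(C)/[CH:9]=[S+:1]/[O-:4]`: C9 carries an isopropyl group and one hydrogen, S1 sits between C9 and O4, and O4 is the end atom of that three-atom unit. The alkyne partner has C2 as its terminal carbon, with one hydrogen, and C6 as its internal carbon, with a methylene on it. In `c1ccc(C[C:6]#[CH:2])nc1` that methylene carries the 2-pyridyl ring, and in `COC(=O)CC[C:6]#[CH:2]` it carries the (methoxycarbonyl)methyl group. That is the one change. It sits one carbon away from C6, and the groups on C9, S1, O4 and C2 are the same in both members.

The whole reactions as drawn are `CC(C)/[CH:9]=[S+:1]/[O-:4].c1ccc(C[C:6]#[CH:2])nc1>>CC(C)[C@H:9]1[S:1][O:4][CH:2]=[C:6]1Cc1ccccn1` and `CC(C)/[CH:9]=[S+:1]/[O-:4].COC(=O)CC[C:6]#[CH:2]>>COC(=O)CC[C:6]1=[CH:2][O:4][S:1][C@@H:9]1C(C)C`. Two bonds form, C9-C6 and O4-C2, and the product carries a five-membered ring of C9, S1, O4, C2 and C6. C2 and C6 stay joined by a double bond in that ring, and C9-S1 drops from a double to a single bond.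

From the structures alone, the forecaster reasoned that neither group would be conjugated with the triple bond. It reasoned that only inductive and through-space effects would reach the reacting carbons. The forecaster thought the pyridyl ring would withdraw more strongly than the distant ester chain and would lower the frontier orbitals of the alkyne. It expected the pyridine nitrogen to make a small stabilising contact in the transition state. The forecaster concluded that the 2-pyridyl member would have the lower barrier. It expected the margin to stay small because the group would be remote from the forming bonds.

Unless something else is named, an energy here is an electronic energy at ωB97M-V/def2-TZVP on geometries from B3LYP-D3(BJ)/def2-SVP in the gas phase, and a barrier is counted from the separated molecules. The blind forecast that the 2-pyridyl member would have the lower barrier holds: the barrier in electronic energy above the separated molecules at ωB97M-V/def2-TZVP//B3LYP-D3(BJ)/def2-SVP in the gas phase for the (methoxycarbonyl)methyl member, 23.0 kcal/mol, is higher than that for the 2-pyridyl member, 21.2 kcal/mol. On the size of the gap, the blind forecast of 1.3 kcal/mol for the gap by which the 2-pyridyl member would lie below the other, both barriers taken in electronic energy above the separated molecules at ωB97M-V/def2-TZVP//B3LYP-D3(BJ)/def2-SVP in the gas phase, came out 0.5 kcal/mol too small, which counts as a hit. Stated from one member to the other, the barrier in electronic energy above the separated molecules at ωB97M-V/def2-TZVP//B3LYP-D3(BJ)/def2-SVP in the gas phase of the 2-pyridyl member lies 1.8 kcal/mol below that of the (methoxycarbonyl)methyl member.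

Now the transition states, member by member. The reacting atoms form a ring of five atoms in each. Bond orders are Wiberg bond orders in the IAO basis and charges are IAO charges, at B3LYP-D3(BJ)/def2-SVP. The group hangs off the methylene on C6. The next bond to ask about is C9-C6, then O4-C2. At the transition state of the 2-pyridyl member, C9-C6 and O4-C2 are about equally far along, and at the transition state of the (methoxycarbonyl)methyl member, C9-C6 and O4-C2 are about equally far along. Set side by side, the two members are about the same in the share of its change in bond order that C9-C6 has made, the share of its change in bond order that O4-C2 has made, the charge on C9, the charge on O4, the charge on C6 and the charge on C2, all at the transition state. For the place on the path, the transition state is early in both members.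

Where the step ends: the reaction energy in electronic energy between the separate, relaxed molecules of the two sides at ωB97M-V/def2-TZVP//B3LYP-D3(BJ)/def2-SVP in the gas phase for the (methoxycarbonyl)methyl member, -52.6 kcal/mol, and that for the 2-pyridyl member, -53.2 kcal/mol, are about the same. One more pair of barriers to keep beside these: the barrier in electronic energy above the separated molecules at B3LYP-D3(BJ)/def2-SVP in the gas phase for the (methoxycarbonyl)methyl member, 12.2 kcal/mol, is higher than that for the 2-pyridyl member, 9.8 kcal/mol.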